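What happens to the bonds in the step `CC(C)(c1ccoc1)[C:4]#[CH:9].C[S:1][OH:8]>>CC(C)(c1ccoc1)[C:4](=[CH2:9])[S@:1](C)=[O:8]`, and how high is its barrier?

Partner A is `[CH:9]#[C:4]C(C)(C)c1ccoc1`, which bears C4 and C9, and partner B is `C[S:1][OH:8]`, which bears S1, H8 and O8. The answer opens with the frontier orbitals. Partner A has the HOMO of partner A at -6.3 eV at B3LYP-D3(BJ)/def2-SVP and the LUMO of partner A at 0.2 eV at B3LYP-D3(BJ)/def2-SVP. Partner B has the HOMO of partner B at -6.1 eV at B3LYP-D3(BJ)/def2-SVP and the LUMO of partner B at -0.1 eV at B3LYP-D3(BJ)/def2-SVP. Pairing the filled orbital of one molecule with the empty orbital of the other gives two gaps, one for each direction of electron flow. The gap from the HOMO of partner A to the LUMO of partner B at B3LYP-D3(BJ)/def2-SVP, 6.3 eV, and the gap from the HOMO of partner B to the LUMO of partner A at B3LYP-D3(BJ)/def2-SVP, 6.3 eV, are about the same. Which partner gives electrons to the other? The charges at the transition state answer that.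

As drawn, from left to right, this step is a syn addition of a sulfenic acid to an alkyne over five centres, giving the vinyl sulfoxide.

The drawing gives the bond changes. Two bonds form, C9-H8 and C4-S1, and one breaks, O8-H8. C9-C4 is drawn triple in partner A and double in the product, and S1-O8 is drawn single in partner B and double in the product. C9 is the terminal carbon and carries one hydrogen of its own. C4 is joined to a quaternary carbon with two methyl groups and a furan ring. S1 bears a methyl group and O8, and O8 bears H8. H8 passes from O8 to C9, S1 ends up on C4, and O8 stays on S1. How long are the three bonds at the transition state? How far has each one come, and do the two bonds to H8 change in concert?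

The optimised saddle point has lengths of 1.47 Å for C9-H8 and 2.36 Å for C4-S1 and 1.14 Å for O8-H8 at the transition state. By bond order is meant the Wiberg bond order in the IAO basis, by charge the IAO charge, at B3LYP-D3(BJ)/def2-SVP. On that measure, the bond order of C9-H8 at the transition state, 0.35, and that of C4-S1, 0.39, are about the same. The breaking bond stands at a bond order of 0.53 for O8-H8 at the transition state. C9-H8 has covered 36% of the way to its product bond order, and O8-H8 has covered 37% of the way to its product bond order. C4-S1 has covered 47% of the way to its product bond order. At the transition state, O8-H8 and C9-H8 are about equally far along. As for the course of the path, along the path the bonds change in one stage, and along the path O8-H8 and C9-H8 change together.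

Where between reactant and product does this saddle point lie? On average the three forming and breaking bonds stand at 40% of their change in bond order at the transition state, and this is an early transition state.

Now the electrons: partner B has given up 0.17 e of charge at the transition state, and partner A has taken up 0.17 e of charge at the transition state. Sulfur carries a charge of 0.32 e on S1 at the reactant end of the path, beside a charge of 0.61 e on S1 at the transition state. The terminal carbon carries a charge of -0.26 e on C9 at the reactant end of the path, beside a charge of -0.37 e on C9 at the transition state.

The energies come last. The setting, unless another is named: free energy (harmonic, 1 atm), ωB97M-V/def2-TZVP//B3LYP-D3(BJ)/def2-SVP, the gas phase; a barrier is measured from the complex of the two partners. How high is the step? The calculation gives a barrier above the complex of the two partners, in free energy (harmonic, 1 atm) at ωB97M-V/def2-TZVP//B3LYP-D3(BJ)/def2-SVP in the gas phase that comes to 17.7 kcal/mol. Where does the step end? The path closes with a reaction energy of -19.2 kcal/mol between the minima at the two ends of the path, in free energy (harmonic, 1 atm) at ωB97M-V/def2-TZVP//B3LYP-D3(BJ)/def2-SVP in the gas phase.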